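`CC(C)[C:8]#[N+:5][O-:1].C[C:6]#[C:2]C(F)(F)F>>CC(C)[c:8]1[n:5][o:1][c:6](C)[c:2]1C(F)(F)F`

`CC(C)[C:8]#[N+:5][O-:1].CC[C:2]#[C:6]C>>CC[c:2]1[c:8](C(C)C)[n:5][o:1][c:6]1C`

The two reactions drawn here belong to one class: read from left to right, each is a 1,3-dipolar cycloaddition of a nitrile oxide to an alkyne.

Common to the trifluoromethyl member and the ethyl member is the nitrile oxide: an isopropyl group on C8, a triple bond from C8 to N5 and a single bond from N5 to O1, with a formal positive charge on N5 and a formal negative charge on O1. Common to both as well is the triple bond between C2 and C6 of the alkyne, with a methyl group on C6. No bond breaks in either reaction as drawn. Two bonds form: C8-C2 joins the carbon end of the nitrile oxide to the alkyne, and O1-C6 joins its oxygen end to the other alkyne carbon. The one group that differs sits on C2, an atom that gains a bond: a trifluoromethyl group in the trifluoromethyl member, an ethyl group in the ethyl member. In each alkyne this group is attached directly to the triple bond. Each product is an isoxazole, a five-membered ring of O1, N5, C8, C2 and C6, with the isopropyl group on C8, the varied group on C2 and the methyl group on C6.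

No structure is optimised anew for either level: the geometries are those of B3LYP-D3(BJ)/def2-SVP; a barrier means, for both members, the height above the separated molecules; the numbers compared are electronic energies in the gas phase; no lower barrier is named where the two lie within 1.0 kcal/mol.

For the trifluoromethyl member the barrier at B3LYP-D3(BJ)/def2-SVP is 5.6 kcal/mol, for the ethyl member it is 12.1 kcal/mol, a gap of 6.5 kcal/mol with the trifluoromethyl member as the lower.

At B3LYP-D3(BJ)/def2-TZVP, the trifluoromethyl member has a barrier of 9.8 kcal/mol and the ethyl member one of 14.8 kcal/mol; the trifluoromethyl member's is the lower by 5.0 kcal/mol.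

The change from B3LYP-D3(BJ)/def2-SVP to B3LYP-D3(BJ)/def2-TZVP moves the trifluoromethyl member's barrier by +4.2 kcal/mol and the ethyl member's by +2.7 kcal/mol: the gap (the ethyl member's barrier less the trifluoromethyl member's) goes from +6.5 kcal/mol to +5.0 kcal/mol and so moves by 1.5 kcal/mol.

With 182 pairs of 139 reactions of this class counted, a barrier's move has a median size of 2.6 kcal/mol, a gap's move one of 0.3 kcal/mol, and eight of ten gaps move by no more than 0.8 kcal/mol; where the gap is called at B3LYP-D3(BJ)/def2-SVP, in 99 pairs, the order holds at B3LYP-D3(BJ)/def2-TZVP in 88, turns in none and is too close to call in 11; this pair is one of those counted.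

If a further pair of this class is in question, what the gap is at B3LYP-D3(BJ)/def2-SVP serves as the estimate at B3LYP-D3(BJ)/def2-TZVP, and eight of ten stay within 0.8 kcal/mol of that; against a gap's 0.3 kcal/mol, a barrier's own median move is 2.6 kcal/mol: twice as much or more; what is counted is what the change of level does to a pair's gap, not the error of either level.

Worked on this pair: a move of 1.5 kcal/mol, beyond the allowance of 0.8 kcal/mol; the order of the two holds, with the trifluoromethyl member the lower at B3LYP-D3(BJ)/def2-SVP as at B3LYP-D3(BJ)/def2-TZVP.

How often such an estimate holds was counted on some computed cases of the class; for further cases it may hold less often.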